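Step for these notes: `c1coc(-c2ccc[c:2]([N:6]=[N+:4]=[N-:5])[n:7]2)c1>>c1coc(-c2ccc[c:2]3[n:6][n:4][n:5][n:7]23)c1`.

The forecaster pictured the terminal azide nitrogen N5 swinging over to the ring nitrogen N7. The step drawn here, read from left to right, is an azide-tetrazole ring closure.

Reading the drawing: the azide sits on C2, N7 is the ring nitrogen next to C2, and the furan ring stands on the other carbon next to N7. N7-N5 is the one bond that forms, and no bond breaks. The new five-membered ring is made of C2, N6, N4, N5 and N7, and it is fused to the pyridine ring.

Back to the forecast, barrier part. The forecaster reasoned that the azide would have to bend considerably from its near-linear shape. It reasoned that the lone pair on N7 would be in the ring plane, so that the atoms could approach with little cost. The forecaster concluded that the barrier would come from the azide bending and losing its delocalisation on the way. The furan ring was thought to feed electron density into the pyridine ring and make N7 somewhat more nucleophilic, which should lower the barrier a little. The forecaster also reasoned that the same group would get in the way of the incoming N5 and work against that effect. The forecaster judged the two against each other and settled on one figure for the barrier.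

Then the saddle point. The new bond should be on its way there but still long, with the azide already bent. The forecaster reasoned that this distance would sit about midway between the open azide and the closed ring. It concluded that the transition state would be central.

Now the calculation, starting with the shape of the path. The path has a single stage.

One convention to keep in mind from here on: energies are given in electronic energy at PBE0-D3(BJ)/def2-TZVP//B3LYP-D3(BJ)/def2-SVP in the gas phase, unless something else is named, and a barrier is counted from the minimum at the reactant end of the path.

How high is the climb? For the ring closure the calculation gives a barrier in electronic energy above the minimum at the reactant end of the path at PBE0-D3(BJ)/def2-TZVP//B3LYP-D3(BJ)/def2-SVP in the gas phase that comes to 19.5 kcal/mol. The blind forecast of 22.0 kcal/mol for the barrier in electronic energy above the minimum at the reactant end of the path at PBE0-D3(BJ)/def2-TZVP//B3LYP-D3(BJ)/def2-SVP in the gas phase was 2.5 kcal/mol too high.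

Closing the ring comes with a -4.3 kcal/mol reaction energy in electronic energy between the minima at the two ends of the path at PBE0-D3(BJ)/def2-TZVP//B3LYP-D3(BJ)/def2-SVP in the gas phase.

Next, the new bond itself. The optimised structures give N7-N5 at 1.36 Å at the product end of the path and N7-N5 at 1.98 Å at the transition state. The forecast of 1.98 Å for N7-N5 was exactly right, which counts as a hit.

How far has each bond come at the saddle point? A second convention for this part: bond orders are Wiberg bond orders in the IAO basis and charges are IAO charges, at B3LYP-D3(BJ)/def2-SVP.

The three bonds that change carry an N7-N5 bond order of 0.45 at the transition state, a C2-N6 bond order of 1.17 and an N4-N5 bond order of 2.08.

The ring nitrogen has -0.33 e on N7 at the reactant end of the path and -0.20 e on N7 at the transition state. The azide end has -0.14 e on N5 at the reactant end of the path and -0.09 e on N5 at the transition state.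

Back to the new bond: N7-N5 stands at 37% of its change in bond order. The blind forecast that the transition state would be central does not hold: the saddle point is early.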